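With `CC(C)(CC#N)[S:6]C.FC(F)(F)[C:1](=[O:2])[O:7][OH:5]>>CC(C)(CC#N)[S@@:6](C)=[O:5].FC(F)(F)[C:1]([OH:2])=[O:7]` on the board, the forecaster thought of the sulfur lone pair on S6 attacking O5, the outer oxygen of the peroxide.

As drawn, from left to right, this step is an oxidation of a sulfide or thiophene at sulfur by a peracid.

The barrier is computed for the neutral sulfide and the neutral peracid in the gas phase, so it gives no rate, and this step alone does not show how a sulfide compares with its sulfoxide.

Let us read the drawing slowly before we go back to that thought. Partner A is `C[S:6]C(C)(C)CC#N`, which bears S6, and partner B is `[O:2]=[C:1]([O:7][OH:5])C(F)(F)F`, which bears C1, O2, O5, O7 and H5. In partner A, S6 carries a methyl group and a quaternary carbon, and that carbon holds two methyl groups of its own and a methylene end bearing the cyano group. In partner B, C1 carries the trifluoromethyl group, a double bond to O2 and a single bond to O7. O7 is joined to O5, and O5 is joined to H5. Across the arrow, S6-O5 and H5-O2 form, while O5-H5 and O5-O7 break. C1-O2 drops to a single bond and O7-C1 rises to a double bond.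

Now we can follow the forecaster's reasoning on the barrier. The forecaster judged the trifluoromethyl group on C1 to matter most. It reasoned that this group would pull electron density out of the fragment, which would make O7 an excellent leaving group and O5 strongly electrophilic. It expected a barrier clearly beneath that of an unsubstituted peracid. The forecaster thought that the quaternary carbon on S6 and the cyano group would nudge the barrier up, but only slightly. From these considerations it guessed a free-energy barrier above the complex of the two partners.

The forecaster then turned to the shape of the saddle point. It reasoned that a strongly exothermic oxidation by an activated peracid should pass through an early transition state. At that point the O5-O7 bond should be stretched only moderately. H5 should still sit mostly on O5, and the forming H5-O2 bond should remain long.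

So much for the reasoning at the board; now we bring in the calculation. Here the level is ωB97X-D/def2-TZVP//B3LYP-D3(BJ)/def2-SVP in the gas phase, energies are told in free energy (harmonic, 1 M) and a barrier is measured from the complex of the two partners, save where something else is named.

How high is the climb? The calculation gives a barrier of 15.7 kcal/mol above the complex of the two partners, in free energy (harmonic, 1 M) at ωB97X-D/def2-TZVP//B3LYP-D3(BJ)/def2-SVP in the gas phase.

The blind forecast of 11.5 kcal/mol for the barrier in free energy (harmonic, 1 M) above the complex of the two partners at ωB97X-D/def2-TZVP//B3LYP-D3(BJ)/def2-SVP in the gas phase proved 4.2 kcal/mol too low.

What does reaching the saddle point cost each partner? The electronic distortion energy of partner A at B3LYP-D3(BJ)/def2-SVP in the gas phase, 1.2 kcal/mol, is smaller than that of partner B, 15.5 kcal/mol. Beside these figures stands an electronic interaction energy of -19.3 kcal/mol between the two distorted partners at the transition state at B3LYP-D3(BJ)/def2-SVP in the gas phase. Beyond the saddle point comes a reaction energy of -55.5 kcal/mol between the minima at the two ends of the path, in free energy (harmonic, 1 M) at ωB97X-D/def2-TZVP//B3LYP-D3(BJ)/def2-SVP in the gas phase.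

Let us now stand at the saddle point itself and look at the atoms. It has a single imaginary frequency of 285i cm-1. We ask which motions make up that mode. S6-O5 makes up 51% of the stretching of the four forming and breaking bonds in the imaginary mode, and O5-O7 makes up 45% of the stretching of the four forming and breaking bonds in the imaginary mode.

Take the peroxide bond next. We start from O5-O7 measuring 1.43 Å at the reactant end of the path and arrive at O5-O7 measuring 1.71 Å at the transition state.

The forecast of 1.87 Å for O5-O7 proved 0.16 Å too long.

Now we follow the proton. In the optimised structure we read O5-H5 measuring 1.00 Å at the reactant end of the path and O5-H5 measuring 0.99 Å at the transition state. Its new partner on the carbonyl side stands with H5-O2 measuring 1.85 Å.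

The forecast of 1.58 Å for H5-O2 proved 0.27 Å too short.

Over at sulfur, we find S6-O5 measuring 2.33 Å, on the way to S6-O5 measuring 1.54 Å at the product end of the path.

We turn from distances to electrons. By bond order is meant the Wiberg bond order in the IAO basis, by charge the IAO charge, at B3LYP-D3(BJ)/def2-SVP. On the frontier orbitals, the gap from the HOMO of partner A to the LUMO of partner B at B3LYP-D3(BJ)/def2-SVP, 4.7 eV, is smaller than the gap from the HOMO of partner B to the LUMO of partner A at B3LYP-D3(BJ)/def2-SVP, 9.0 eV. Partner A has given up 0.32 e of charge at the transition state, and partner B has taken up 0.32 e of charge at the transition state. At the sulfur atom we compare 0.10 e on S6 at the reactant end of the path with 0.28 e on S6 at the transition state.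

How far have the bonds come? For the two bonds being made, the bond order of S6-O5 at the transition state, 0.33, is larger than that of H5-O2, 0.08. For the two being broken, the bond order of O5-O7 at the transition state, 0.62, is smaller than that of O5-H5, 0.78. On the board we write the progress bond by bond. S6-O5 has made 26% of its change in bond order at the transition state, and H5-O2 has made 11% of its change in bond order. O5-H5 has made -8% of its change in bond order, and O5-O7 has made 36% of its change in bond order. The four forming and breaking bonds have made 16% of their change in bond order on average.

The blind forecast that the transition state would be early holds: this is an early transition state.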